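`C[C:4](C)=[S+:9][O-:8].COC(=O)[C:1](OC(C)=O)=[CH2:5]`

The ring in which the bonds change has five atoms, and they come from two molecules: C4, S9 and O8 from the one, C1 and C5 from the other. The reaction as drawn is `C[C:4](C)=[S+:9][O-:8].COC(=O)[C:1](OC(C)=O)=[CH2:5]>>COC(=O)[C@:1]1(OC(C)=O)[O:8][S:9][C:4](C)(C)[CH2:5]1`. The step drawn here, read from left to right, is a 1,3-dipolar cycloaddition of a sulfine (a thiocarbonyl oxide) to an alkene.

Take the two partners in turn. In `C[C:4](C)=[S+:9][O-:8]` the sulfur S9 stands between C4 and O8; it carries the formal positive charge, O8 carries the formal negative charge, and C4 bears two methyl groups. In `[CH2:5]=[C:1](OC(C)=O)C(=O)OC` the double bond joins C5, a methylene end, to C1, and C1 bears two groups of its own: a methyl ester group and an acetoxy group. The drawn product, `COC(=O)[C@@:1]1(OC(C)=O)[CH2:5][C:4](C)(C)[S:9][O:8]1`, holds the same five atoms in a closed ring, in the sequence C1, O8, S9, C4, C5, and the formal charges of the left side are absent from it. C1 keeps both of its groups there, and C4 keeps both methyl groups. Reading the two sides against each other, C4-C5 and O8-C1 are the new bonds, while C4-S9 and C5-C1 each drop to a single bond. S9-O8 is drawn as a single bond on both sides.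

Three things are open. How high is the barrier? Where along the path does the transition state lie? And do the two new bonds change together, or one after the other?

In what follows, energies are given in electronic energy at B3LYP-D3(BJ)/def2-SVP in the gas phase, unless something else is named, and a barrier is counted from the complex of the two partners. As for the bonds, the charges are IAO charges and the bond orders are of Wiberg's kind, in the IAO basis.

The two distances to read along the path are those of C4-C5 and O8-C1, each of them a gap between an atom of one partner and an atom of the other. One point on the way up to the barrier shows where these atoms stand. In the calculation, 25% into the stretch of the path in which the bonds change, the electronic energy at B3LYP-D3(BJ)/def2-SVP in the gas phase stands at 15.1 kcal/mol above the complex of the two partners; C4-C5 is 2.21 Å long (bond order 0.31), O8-C1 is 2.51 Å long (0.12).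

The next thing to look for is the saddle point itself and its place on the path. The transition state lies at 34% of the stretch of the path in which the bonds change, and judged by how far the bond changes have come, the transition state is early. The path's own barrier is computed as a 16.1 kcal/mol barrier in electronic energy above the complex of the two partners at B3LYP-D3(BJ)/def2-SVP in the gas phase. Beside it stands a 24.3 kcal/mol barrier in electronic energy above the complex of the two partners at ωB97M-V/def2-TZVP//B3LYP-D3(BJ)/def2-SVP in the gas phase.

Which of the two new bonds has come further at this saddle point? C4-C5 is further along than O8-C1 at the transition state.

On the far side of the barrier, the same two pairs of atoms are the ones to read again. On the computed path, 49% into the stretch of the path in which the bonds change, the electronic energy at B3LYP-D3(BJ)/def2-SVP in the gas phase stands at 11.5 kcal/mol above the complex of the two partners; C4-C5 is 1.77 Å long (bond order 0.77), O8-C1 is 2.33 Å long (0.28). The point at 49% of that stretch is not the path's end: its energy stands 39.0 kcal/mol above the minimum at the product end of the path. The calculation gives the step a reaction energy in electronic energy between the minima at the two ends of the path at B3LYP-D3(BJ)/def2-SVP in the gas phase that comes to -27.5 kcal/mol.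

What, then, of the sequence of the two new bonds? Along the path the bonds change in one stage, and along the path O8-C1 lags behind C4-C5. C4-C5 is half changed at 35% of the stretch of the path in which the bonds change, and O8-C1 is half changed at 69% of that stretch.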